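Ring first. In the 2-furyl member, `C[c:1]1[n:2][n:5](-c2cccc(-c3ccco3)c2)[c:9](=O)[o:3]1`, all the reacting atoms sit in one five-membered ring. C1 carries the methyl group and is bonded to N2 and to the ring oxygen O3. N5 is bonded to N2 and to C9, and it carries the aryl ring. C9 is the ring carbonyl carbon, bonded to N5 and O3, with its exocyclic oxygen. The methyl group, the carbonyl oxygen and the aryl ring are the only groups attached to this ring.

Two bonds break in every member, C1-O3 and N5-C9, and the whole step is `C[c:1]1[n:2][n:5](-c2cccc(-c3ccco3)c2)[c:9](=O)[o:3]1>>C[C:1]#[N+:2][N-:5]c1cccc(-c2ccco2)c1.O=[C:9]=[O:3]`. One molecule goes in and two come out. C9-O3 rises to a double bond, and C9 leaves with both oxygens as carbon dioxide. What stays behind is the chain of C1, N2 and N5, drawn as `C[C:1]#[N+:2][N-:5]c1cccc(-c2ccco2)c1`, with a triple bond between C1 and N2, a positive charge on N2 and a negative charge on N5.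

What varies is one group on the aryl ring. It stands meta to N5 in all ten members, and none of its atoms belongs to the five-membered ring. Sorted by the atom that ties the group to the aryl ring, the ten fall into four sets. Four members link through a carbonyl carbon: acetyl, propanoyl, trifluoroacetyl, as in `Cc1nn(-c2cccc(C(=O)C(F)(F)F)c2)c(=O)o1`, and methoxycarbonyl. Four link through a carbon of a second ring: 2-furyl, 3-furyl, oxazol-2-yl and 4-pyridyl. The trifluoromethoxy member, `Cc1nn(-c2cccc(OC(F)(F)F)c2)c(=O)o1`, links through oxygen. The acetoxymethyl member, `CC(=O)OCc1cccc(-n2nc(C)oc2=O)c1`, links through a methylene carbon.

Now what the structures alone suggested to the forecaster. The forecaster reasoned that a meta group could act on N5 only through the sigma framework and the pi system of the aryl ring. The forecaster thought that N5 in the reactant would be amide-like, with its lone pair shared with the ring carbonyl. The forecaster expected negative charge to build up on N5 as that nitrogen lost the carbonyl carbon. The forecaster argued that an electron-withdrawing meta group would stabilise this charge more than it stabilised the starting ring, and that such a group should lower the barrier. The members should therefore line up by inductive and field withdrawal. The trifluoroacetyl member should have the lowest barrier, as the strongest withdrawing group. The trifluoromethoxy, acetyl, methoxycarbonyl and propanoyl members should come next, in that order. The 4-pyridyl and oxazol-2-yl members would follow as mild withdrawers, and the acetoxymethyl member should come behind them, with its saturated carbon in between. The two furyl members were expected to have the highest barriers, with the 3-furyl member at the very top.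

Time for energies. The level is ωB97M-V/def2-TZVP//B3LYP-D3(BJ)/def2-SVP in the gas phase and the energies are given in electronic energy, unless something else is named; a barrier is counted from the reactant at its lowest located minimum. On to all ten barriers at once. The blind forecast that the barriers would rise in the order the trifluoroacetyl member, the trifluoromethoxy member, the acetyl member, the methoxycarbonyl member, the propanoyl member, the 4-pyridyl member, the oxazol-2-yl member, the acetoxymethyl member, the 2-furyl member and the 3-furyl member stays open: the calculation does not settle it: in rising order of the barrier in electronic energy above the reactant at its lowest located minimum at ωB97M-V/def2-TZVP//B3LYP-D3(BJ)/def2-SVP in the gas phase: the methoxycarbonyl member, 58.8 kcal/mol, and the acetoxymethyl member, 58.9 kcal/mol, and the trifluoroacetyl member, 58.9 kcal/mol, and the acetyl member, 59.0 kcal/mol, and the oxazol-2-yl member, 59.0 kcal/mol, and the propanoyl member, 59.1 kcal/mol, and the 4-pyridyl member, 59.2 kcal/mol, and the trifluoromethoxy member, 59.4 kcal/mol, and the 3-furyl member, 59.6 kcal/mol, and the 2-furyl member, 59.7 kcal/mol, about the same. The spread is a range of 0.9 kcal/mol between the lowest and the highest value of the barrier in electronic energy above the reactant at its lowest located minimum at ωB97M-V/def2-TZVP//B3LYP-D3(BJ)/def2-SVP in the gas phase in the series. A second count gives a range of 0.8 kcal/mol between the lowest and the highest value of the barrier in electronic energy above the reactant at its lowest located minimum at B3LYP-D3(BJ)/def2-SVP in the gas phase in the series.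

What does the whole step cost, from reactant to the two separate products? Start with the carbonyl links, where the calculation has a reaction energy for the trifluoroacetyl member of 46.9 kcal/mol in electronic energy between the separate, relaxed molecules of the two sides at ωB97M-V/def2-TZVP//B3LYP-D3(BJ)/def2-SVP in the gas phase. Beside it stands a reaction energy for the methoxycarbonyl member of 47.9 kcal/mol in electronic energy between the separate, relaxed molecules of the two sides at ωB97M-V/def2-TZVP//B3LYP-D3(BJ)/def2-SVP in the gas phase. Among the second rings there is a reaction energy for the 2-furyl member of 49.2 kcal/mol in electronic energy between the separate, relaxed molecules of the two sides at ωB97M-V/def2-TZVP//B3LYP-D3(BJ)/def2-SVP in the gas phase. Its neighbour in that set has a reaction energy for the 3-furyl member of 49.4 kcal/mol in electronic energy between the separate, relaxed molecules of the two sides at ωB97M-V/def2-TZVP//B3LYP-D3(BJ)/def2-SVP in the gas phase. The pyridine ring brings a reaction energy for the 4-pyridyl member of 48.7 kcal/mol in electronic energy between the separate, relaxed molecules of the two sides at ωB97M-V/def2-TZVP//B3LYP-D3(BJ)/def2-SVP in the gas phase. The two remaining sets are represented by a reaction energy for the trifluoromethoxy member of 48.0 kcal/mol in electronic energy between the separate, relaxed molecules of the two sides at ωB97M-V/def2-TZVP//B3LYP-D3(BJ)/def2-SVP in the gas phase. Alongside it goes a reaction energy for the acetoxymethyl member of 49.5 kcal/mol in electronic energy between the separate, relaxed molecules of the two sides at ωB97M-V/def2-TZVP//B3LYP-D3(BJ)/def2-SVP in the gas phase.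

Next, the saddle point. By bond order is meant the Wiberg bond order in the IAO basis, by charge the IAO charge, at B3LYP-D3(BJ)/def2-SVP. The transition state is late in all ten members. How far apart are the atoms of the two breaking bonds there? The optimised structure has lengths of 2.28 Å for C1-O3 and 1.77 Å for N5-C9 at the transition state of the trifluoroacetyl member. Beside these stand lengths of 2.32 Å for C1-O3 and 1.75 Å for N5-C9 at the transition state of the acetoxymethyl member. From the second-ring set, take lengths of 2.31 Å for C1-O3 and 1.76 Å for N5-C9 at the transition state of the 2-furyl member. As for the two bonds within one member, at the transition state of the trifluoroacetyl member, N5-C9 is less advanced than C1-O3. Likewise, at the transition state of the 3-furyl member, C1-O3 is further along than N5-C9.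

Last, the charges on two ring atoms, member against member. C1 carries a charge of 0.26 e on C1 at the transition state of the trifluoroacetyl member. The same atom holds a charge of 0.24 e on C1 at the transition state of the 2-furyl member. On O3 the calculation places a charge of -0.48 e on O3 at the transition state of the trifluoroacetyl member, beside a charge of -0.49 e on O3 at the transition state of the 2-furyl member.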